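`C[C@@H:4]1C[C:3](N)=[C:5](O)[C:1]1=[O:7]`

Two sigma bonds carry this rearrangement: C4-C3 forms and C4-C1 breaks. In the reactant `C[C@@H:4]1C[C:3](N)=[C:5](O)[C:1]1=[O:7]`, C4 is the ring carbon that bears the methyl group; it is bonded to the carbonyl carbon C1 on one side and to a methylene carbon on the other. C3 carries the amino group and is drawn with a double bond to C5, which carries the hydroxyl group and is in turn bonded to C1. The five-membered ring therefore contains C1, C4, the methylene carbon, C3 and C5. In the product `C[C@@H:4]1C[C@@:3]1(N)[C:5](O)=[C:1]=[O:7]`, C4 has moved from C1 to C3. A three-membered ring now holds C4, the methylene carbon and C3, and the remaining fragment hangs from C3 as an open chain. Within that chain C5-C3 drops to a single bond, while C5-C1 rises to a double bond, so that C1 is drawn with two cumulated double bonds, one to C5 and one to O7. At the saddle point the reacting atoms C1, C4, C3 and C5 form a ring of four atoms.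

The drawn structures give the connectivity and nothing about cost. How high is the barrier for moving C4 across this four-atom ring, and how much does that number depend on the level at which it is evaluated? The saddle point and the minima on both sides of it were optimised at B3LYP-D3(BJ)/def2-SVP; every other level discussed below is a single-point evaluation on those structures. For what follows, energies are given in electronic energy at B3LYP-D3(BJ)/def2-SVP in the gas phase, unless something else is named, and a barrier is counted from the minimum at the reactant end of the path.

For the climb itself, the calculation gives an 81.9 kcal/mol barrier in electronic energy above the minimum at the reactant end of the path at B3LYP-D3(BJ)/def2-SVP in the gas phase. The far end of the path lies at a reaction energy of 57.8 kcal/mol in electronic energy between the minima at the two ends of the path at B3LYP-D3(BJ)/def2-SVP in the gas phase.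

The nearest variation removes only the dispersion correction. The calculation then gives an 81.9 kcal/mol barrier in electronic energy above the minimum at the reactant end of the path at B3LYP/def2-SVP//B3LYP-D3(BJ)/def2-SVP in the gas phase. On that correction, at B3LYP-D3(BJ)/def2-SVP, in electronic energy, the D3(BJ) dispersion term moves the barrier, counted from the minimum at the reactant end of the path, by 0.0 kcal/mol, which counts as about the same. The product end comes out as a reaction energy of 57.5 kcal/mol in electronic energy between the minima at the two ends of the path at B3LYP/def2-SVP//B3LYP-D3(BJ)/def2-SVP in the gas phase.

What do the two triple-zeta levels give on the same structures? The calculation yields an 82.8 kcal/mol barrier in electronic energy above the minimum at the reactant end of the path at M06-2X/def2-TZVP//B3LYP-D3(BJ)/def2-SVP in the gas phase, together with a reaction energy of 53.4 kcal/mol in electronic energy between the minima at the two ends of the path at M06-2X/def2-TZVP//B3LYP-D3(BJ)/def2-SVP in the gas phase. Against the level of the geometries, going from B3LYP-D3(BJ)/def2-SVP to M06-2X/def2-TZVP//B3LYP-D3(BJ)/def2-SVP, in electronic energy in the gas phase, moves the barrier, counted from the minimum at the reactant end of the path, by 0.8 kcal/mol, which counts as about the same.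

The remaining level returns an 83.7 kcal/mol barrier in electronic energy above the minimum at the reactant end of the path at ωB97M-V/def2-TZVP//B3LYP-D3(BJ)/def2-SVP in the gas phase. Its value for the product end is a reaction energy of 55.7 kcal/mol in electronic energy between the minima at the two ends of the path at ωB97M-V/def2-TZVP//B3LYP-D3(BJ)/def2-SVP in the gas phase. As for the barrier, going from B3LYP-D3(BJ)/def2-SVP to ωB97M-V/def2-TZVP//B3LYP-D3(BJ)/def2-SVP, in electronic energy in the gas phase, raises the barrier, counted from the minimum at the reactant end of the path, by 1.8 kcal/mol.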